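Which bonds have to be made and broken in `[H]/[N:7]=[C:9](/C)[C:3](C)(N)[OH:6]>>C[C:9]1([OH:6])[NH:7][C:3]1(C)N`, and how do I read the barrier of this step?

A carbon-nitrogen bond forms, a carbon-oxygen bond forms, a carbon-oxygen bond breaks and a carbon-nitrogen double bond becomes a single bond: this pattern the step shares with the other members of its class, steps that start from one molecule, all from a public data set, all recomputed at one level. For the class it counts which bonds change and which of them share an atom, nothing else in the molecule; no member has more than 9 non-hydrogen atoms.

Now the bonds that have to be made and broken, by their labels. C3-N7 forms, C9-O6 forms, C3-O6 breaks, and C9-N7 drops to a single bond. The reactant is one open chain. N7 carries one hydrogen and is double-bonded to C9. C9 carries a methyl group and is bonded to C3. C3 carries a methyl group, an amino group and the hydroxyl group whose oxygen is O6. In this molecule C9 has three neighbours, N7 has two and C3 has four. The reactant and the product hold the same atoms, and neither structure is drawn with a formal charge. At the saddle point the reacting atoms C3, N7, C9 and O6 form a ring of four atoms. The product holds a new three-membered ring made of C3, N7 and C9. In it N7 bears one hydrogen, C9 bears a methyl group and the hydroxyl group of O6, and C3 bears a methyl group and the amino group.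

In this class one molecule passes through the saddle point; level, geometries and harmonic frequencies: B3LYP-D3(BJ)/def2-SVP, gas phase; both barriers count from the minimum at the reactant end of the path. To the electronic barrier is added the change in zero-point energy, the energy that a molecule's vibrations keep even at absolute zero. -2.4 kcal/mol: that is the correction of this step, whose barrier is 54.8 kcal/mol in electronic energy and 52.4 kcal/mol with zero-point energy. The class is counted over 64 steps: their median correction is -2.2 kcal/mol, and four in five of them fall between -3.2 kcal/mol and -1.3 kcal/mol; the step told here lies inside that range. A margin of 1.0 kcal/mol around the electronic barrier less 2.2 kcal/mol took in at least four in five of these steps: keep it for a further step. Here: 54.8 kcal/mol less 2.2 kcal/mol leaves 52.6 kcal/mol, against 52.4 kcal/mol computed: 0.2 kcal/mol apart, inside the margin.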